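The forecaster thought at once of a ring closure. I follow that thought from the drawing. I write the open chain as `C[C:6](=[CH2:7])/[C:3](O)=[C:5](\C)N` and the ring as `C[C:6]1=[C:3](O)[C:5](C)(N)[CH2:7]1`. C7 is a methylene end. C5 carries a methyl group and an amino group. C3 carries the hydroxyl group, and C6 carries a methyl group. The chain runs C7, C6, C3, C5, so joining its ends gives a ring of four atoms. C5-C7 forms. C3-C5 drops to a single bond. C3-C6 rises to a double bond. C6-C7 drops to a single bond. No hydrogen moves. I commit to that bookkeeping and go on.

Now the forecaster's reasoning on the height of the climb. The forecaster reasoned that the amino and hydroxyl groups would loosen the pi system. It reasoned that this should ease the closure relative to a bare diene. The forecaster held that bending a diene into a small ring should still cost a good deal. Weighing the two, it expected a barrier somewhat under the unsubstituted case but still demanding.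

Next, its reasoning on where the saddle point lies. The forecaster assumed that the ring would lie well above the open chain in energy. The forecaster inferred that the transition state should therefore look like the ring. It expected a rather short distance between the two ends there, with both ends already bent toward four bonds.

I turn to the calculation, geometry before energy. The saddle point has C5-C7 at 2.22 Å at the transition state. The closed ring has C5-C7 at 1.59 Å at the product end of the path. Before I quote orders and charges, a word on what they mean: the charges are IAO charges and the bond orders are of Wiberg's kind, in the IAO basis, at B3LYP-D3(BJ)/def2-SVP. For the new bond the calculation gives a bond order of 0.48 for C5-C7 at the transition state. The three bonds of the old chain show a bond order of 1.20 for C3-C5, a bond order of 1.50 for C3-C6 and a bond order of 1.31 for C6-C7. As a share of its way, C5-C7 has made 48% of its change in bond order. On the course of events, along the path the bonds change in one stage.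

What of the charges on the two ends? On C5 the calculation gives 0.00 e on C5 at the reactant end of the path and then 0.10 e on C5 at the transition state. On C7 it gives -0.30 e on C7 at the reactant end of the path and then -0.34 e on C7 at the transition state.

Now I need energies. The convention comes in here: the level is ωB97M-V/def2-TZVP//B3LYP-D3(BJ)/def2-SVP in the gas phase and the energies are given in electronic energy, unless something else is named; a barrier is counted from the minimum at the reactant end of the path. For the climb, on this one geometry the barrier in electronic energy above the minimum at the reactant end of the path in the gas phase comes to 36.5 kcal/mol at B3LYP-D3(BJ)/def2-SVP, 38.5 kcal/mol at M06-2X/def2-TZVP and 37.7 kcal/mol at ωB97M-V/def2-TZVP. Between open chain and ring the calculation gives a reaction energy of 4.8 kcal/mol in electronic energy between the minima at the two ends of the path at ωB97M-V/def2-TZVP//B3LYP-D3(BJ)/def2-SVP in the gas phase.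

I take the guesses one at a time. On the climb: the blind forecast of 38.0 kcal/mol for the barrier in electronic energy above the minimum at the reactant end of the path at ωB97M-V/def2-TZVP//B3LYP-D3(BJ)/def2-SVP in the gas phase came out 0.3 kcal/mol too high, which counts as a hit. On the distance between the two ends: the blind forecast of 2.15 Å for C5-C7 at the transition state came out 0.07 Å too short, which counts as a hit. On the place of the saddle point along the path: the blind forecast that the transition state would be late does not hold: the transition state is central.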